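Both reactions start from the same five-membered ring, a cyclic urea with a carbon-carbon double bond at its back, and both do the same thing to it. In `O=[c:8]1[nH][cH:6][cH:4][nH:1]1>>[H]/[N:1]=[CH:4]/[CH:6]1N[C:8]1=O` the bond N1-C8 breaks and the bond C8-C6 forms. What is left is a three-membered lactam ring that carries an imine side arm at C6. The reacting atoms N1, C4, C6 and C8 form a ring of four atoms at the transition state.

The one change is the group on C4. The hydrogen member `O=[c:8]1[nH][cH:6][cH:4][nH:1]1` has a hydrogen there, the hydroxy member `O=[c:8]1[nH][cH:6][c:4](O)[nH:1]1` a hydroxy group. C4 itself is in neither the forming nor the breaking bond; it sits between N1 and C6, directly bonded to each of them. What does the hydroxy group do to the barrier? Which of the two bonds is further along in each member? And where does charge collect?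

A word on the energies: barriers are counted from the minimum at the reactant end of the path; unless something else is named they are given in electronic energy, in the gas phase, at ωB97M-V/def2-TZVP//B3LYP-D3(BJ)/def2-SVP. According to the calculation, going from the hydrogen member to the hydroxy member lowers the barrier in electronic energy above the minimum at the reactant end of the path at ωB97M-V/def2-TZVP//B3LYP-D3(BJ)/def2-SVP in the gas phase by 11.7 kcal/mol, from 82.7 kcal/mol to 71.0 kcal/mol.

Now the two transition states, for which by bond order is meant the Wiberg bond order in the IAO basis, by charge the IAO charge, at B3LYP-D3(BJ)/def2-SVP. N1 is one neighbour of C4, and the bond to ask about is N1-C8. The computed bond orders say that at the transition state of the hydrogen member, C8-C6 is less advanced than N1-C8. In the other case, N1-C8 is further along than C8-C6 at the transition state of the hydroxy member. As for the place along the path, the transition state is central in both members. Setting the numbers side by side, the two members are about the same in the share of its change in bond order that C8-C6 has made, the share of its change in bond order that N1-C8 has made, the charge on C8 and the charge on N1, all at the transition state.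

C6 is the other neighbour of C4, and it is the atom that takes up the new bond. There, the charge on C6 at the transition state of the hydroxy member, -0.34 e, is more negative than that at the transition state of the hydrogen member, -0.27 e.

At the end of the step, the reaction energy in electronic energy between the minima at the two ends of the path at ωB97M-V/def2-TZVP//B3LYP-D3(BJ)/def2-SVP in the gas phase for the hydrogen member, 54.3 kcal/mol, is higher than that for the hydroxy member, 40.7 kcal/mol.

Does the charge on C6 go along with the barrier in this pair?

In this pair the lower barrier in electronic energy above the minimum at the reactant end of the path at ωB97M-V/def2-TZVP//B3LYP-D3(BJ)/def2-SVP in the gas phase goes with the more negative charge on C6 at the transition state.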